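`CC(C)CS[C:3]([O:6][CH2:9][CH:4]=[CH2:8])=[S:5]`

One bond to make, S5-C8, and one to break, O6-C9: that is the job in `CC(C)CS[C:3]([O:6][CH2:9][CH:4]=[CH2:8])=[S:5]>>CC(C)CS[C:3](=[O:6])[S:5][CH2:8][CH:4]=[CH2:9]`. The starting material is a xanthate ester. Its central carbon C3 carries the sulfur S5 through a double bond, the oxygen O6 through a single bond, and an unlabelled second sulfur that bears an isobutyl group. O6 holds a plain allyl chain through the methylene carbon C9. C9 is joined to C4, and C4 is double-bonded to the terminal methylene carbon C8. C9 and C8 each carry two hydrogens, C4 carries one, and no other group sits on the chain. The isobutyl group stands one atom away from C3, on the sulfur outside the reacting atoms. S5, C3, O6, C9, C4 and C8 make up a ring of six atoms at the saddle point, in a boat shape. Around this ring C3-O6 rises to a double bond and S5-C3 drops to a single bond. In the chain, C4-C8 drops to a single bond and C9-C4 rises to a double bond. The product has a carbonyl at C3 between two sulfurs, and S5 now bears the allyl chain through C8, with C9 as its new terminal methylene.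

Of this reaction's class 33 reactions are computed by us and summarised on a card (the numbers of one class's reactions, counted together); each is, as drawn, a [3,3] rearrangement of an O-allylic thiono compound to the S-allylic thiolo compound, drawn as one step; they all start from an O-allyl xanthate whose allyl part bears no group; for each the path counted is the one that passes through a boat-shaped saddle point. Electronic energies throughout, at ωB97M-V/def2-TZVP//B3LYP-D3(BJ)/def2-SVP in the gas phase; barriers are measured from the minimum at the reactant end of the path. The barriers on the card centre on a median of 30.0 kcal/mol and, for eight of ten, stay between 27.8 kcal/mol and 31.2 kcal/mol. As an estimate for a member left out, the median of the others has a mean absolute error of 1.2 kcal/mol; for 85% of the members it lies within two kcal/mol. The card's estimate for this reaction, made without it, comes to 29.7 kcal/mol. Calculated, this reaction's barrier is 31.4 kcal/mol. Held against the range that eight in ten of the card's barriers fill, this barrier lies over its upper end. The estimate came out 1.7 kcal/mol too low, a miss larger than the card's mean error of 1.2 kcal/mol. At the saddle point, for S5-C8 eight of ten of the card's reactions have 2.58 Å to 2.69 Å, the card estimates 2.61 Å, and the calculation gives 2.58 Å; for O6-C9 eight of ten of the card's reactions have 1.90 Å to 1.93 Å, the card estimates 1.90 Å, and the calculation gives 1.92 Å.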